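`O=[N+]([O-])c1cccc([S@@:2](=O)[O:5][CH2:1][C:6]#[CH:3])c1`

C3-S2 to make, C1-O5 to break, in `O=[N+]([O-])c1cccc([S@@:2](=O)[O:5][CH2:1][C:6]#[CH:3])c1>>O=[N+]([O-])c1cccc([S@:2](=O)([CH:3]=[C:6]=[CH2:1])=[O:5])c1`. The step drawn here, read from left to right, is a [2,3] rearrangement of a propargyl sulfinate to an allenyl sulfone.

Note to self, left side of the drawing: S2 is the sulfinate sulfur, a stereocentre as drawn, and its three neighbours are a doubly bonded oxygen, the singly bonded O5 and a benzene ring. The nitro group stands meta to S2 on that benzene ring. O5 links S2 to C1, a methylene carbon. C1 is bonded to C6, the inner carbon of the alkyne, and C3 is the alkyne's terminal carbon, with one hydrogen on it. C3-C6 is drawn triple here.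

Right side: S2 is now the sulfone sulfur, with four neighbours: the benzene ring, C3, O5 and the other oxygen. The new C3-S2 bond puts the sulfur on the end of the propargyl chain that did not carry O5. O5-S2 rises to a double bond. C6-C1 rises to a double bond as well, and C3-C6 is drawn double in the product. C3, C6 and C1 make up the allene, with C6 at its centre and C1 as its methylene end. At the saddle point the reacting atoms form a ring of five atoms: C3, S2, O5, C1 and C6.

The level is B3LYP-D3(BJ)/def2-SVP throughout, and the kind of energy is electronic; the structures are the gas-phase ones throughout, and a solvent model is laid on them in single-point calculations; every barrier is taken from the reactant at its lowest located minimum. From the gas phase to a conductor-like polarizable continuum model of toluene this step's barrier goes from 33.4 kcal/mol to 32.5 kcal/mol: the change of medium shifts the barrier by -0.9 kcal/mol. Taking the 79 counted steps of the class together, the median of the shifts is -1.0 kcal/mol, and -1.6 kcal/mol to -0.7 kcal/mol is the span of eight in ten; this step is one of the counted; it lies within that span. When a further step of the class is taken up, take 1.0 kcal/mol off the value in the gas phase, and the result estimates that step's barrier in the conductor-like model of toluene; that estimate has a margin of 0.6 kcal/mol, the farthest that the span runs from its median; the margin tells how well the one medium's barrier can stand in for the other's, nothing on the continuum model's accuracy; at 0.6 kcal/mol the margin is over half of the median's 1.0 kcal/mol: the rule says which way the barrier shifts rather than how far. This step's barrier by the rule is 33.4 kcal/mol less 1.0 kcal/mol, which is 32.4 kcal/mol; the barrier computed in the conductor-like model of toluene is 32.5 kcal/mol; the gap, 0.1 kcal/mol, lies inside the margin; without the 1.0 kcal/mol of the rule the gap is 0.9 kcal/mol.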